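Student: How does this crotyl boron compound hand its carbon chain over to formaldehyde, and where along the way does the energy peak?

Start with what the drawings show. In `CO[B:1](OC)[CH2:4]/[CH:8]=[CH:5]/C` the boron atom B1 carries two methoxy groups and the methylene carbon C4. C4 is joined to C8, and C8 is doubly bonded to C5, which bears a methyl group. The other molecule, `[CH2:2]=[O:7]`, is a carbonyl group whose carbon C2 holds only hydrogens. In the product `CO[B:1](OC)[O:7][CH2:2][C@H:5](C)[CH:8]=[CH2:4]` the oxygen O7 sits on boron and C2 sits on C5. So C5-C2 forms, B1-O7 forms and C4-B1 breaks. Inside the chain C8-C4 rises to a double bond, C5-C8 drops to a single bond, and O7-C2 drops to a single bond. The reacting atoms make a ring of six in the transition state, and its shape is a chair.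

What would one guess from the structures alone? A forecaster reasoned that the two methoxy groups would temper the appetite of boron for oxygen. It still expected the contact of oxygen with boron to develop ahead of the release of the old bond from boron to carbon, because binding the oxygen should make the carbonyl carbon open to attack. The forecaster thought that formaldehyde would be a very reactive partner and that the step should give off much energy. It therefore expected the transition state to come early. The forecaster pictured a single passage that would show no intermediate. Its guess for the barrier was also made from these grounds, as one would expect for a reactive electrophile.

Now walk the path. Two conventions are needed: by bond order is meant the Wiberg bond order in the IAO basis, and barriers are counted from the complex of the two partners; unless something else is named they are given in electronic energy, in the gas phase, at B3LYP-D3(BJ)/def2-SVP.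

Look at the reactant end, and there at the distance between oxygen and boron: at 2% of the stretch of the path in which the bonds change the electronic energy at B3LYP-D3(BJ)/def2-SVP in the gas phase is 2.4 kcal/mol above the complex of the two partners, with C5-C2 at 2.71 Å (bond order 0.06), B1-O7 at 2.23 Å (0.15), C4-B1 at 1.61 Å (0.91).

Next ask how high the path goes. The calculation gives a barrier of 6.3 kcal/mol in electronic energy above the complex of the two partners at B3LYP-D3(BJ)/def2-SVP in the gas phase. Beside it stands a barrier of 8.6 kcal/mol in electronic energy above the complex of the two partners at ωB97M-V/def2-TZVP//B3LYP-D3(BJ)/def2-SVP in the gas phase. On the height, the blind forecast of 13.0 kcal/mol for the barrier in electronic energy above the complex of the two partners at B3LYP-D3(BJ)/def2-SVP in the gas phase came out 6.7 kcal/mol too high.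

Where is that summit? According to the calculation, the transition state lies at 38% of the stretch of the path in which the bonds change. On its position, the blind forecast that the transition state would be early holds: judged by how far the bond changes have come, the transition state is early.

Do the two bonds at boron change at once? As for boron and its two partners, the forecast that B1-O7 would change before C4-B1 along the path holds: along the path C4-B1 lags behind B1-O7.

Beyond the summit, look at what remains of the old link from boron to the chain and at the new carbon-carbon link. Near the product end, at 97% of the stretch of the path in which the bonds change the electronic energy at B3LYP-D3(BJ)/def2-SVP in the gas phase is -25.1 kcal/mol above the complex of the two partners, with C5-C2 at 1.56 Å (bond order 0.95), B1-O7 at 1.39 Å (1.05), C4-B1 at 2.36 Å (0.11).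

Does anything interrupt the way between these two ends? On the course of the path, the blind forecast that the path would run in one stage holds: the path runs in one stage.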